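Start with what sits around the reacting atoms in this reaction: `C[S@:3]([CH2:5][CH3:7])=[N:8]S(=O)(=O)CC#N>>[CH2:7]=[CH2:5].C[S:3][NH:8]S(=O)(=O)CC#N`. As drawn, from left to right, this step is a syn elimination of a sulfilimine over five centres, the nitrogen taking the beta hydrogen, giving an alkene and a sulfenamide. What do you find on sulfur? S3 carries a methyl group, an ethyl group through C5, and N8 as its double-bonded partner. C5 is the methylene of that ethyl group, and C7 is its methyl end, which holds H7 among its three hydrogens. And on nitrogen? N8 carries a sulfonyl group, whose sulfur bears two oxygens and a methylene with a cyano group on it. S3 is drawn with a defined configuration in the sulfilimine and with none in the sulfenamide. You have one molecule on the left and two on the right. What are those two? One is the alkene, ethene, built from C7 and C5 with their hydrogens. The other is the sulfenamide: S3 holds the methyl group and a single bond to N8, and N8 holds the former H7 and the sulfonyl group. Which bond is new on the product side? H7-N8 forms, the N-H bond of the sulfenamide. Which are gone? H7-C7 breaks, and C5-S3 breaks. C7-C5 rises to a double bond. The sulfur-nitrogen bond is drawn double on the left and single on the right. Both levels are run on one set of geometries, from B3LYP-D3(BJ)/def2-SVP; reaction energies are differences between the separate, relaxed molecules of the two sides; the energies are electronic, in the gas phase. At B3LYP-D3(BJ)/def2-SVP this step's reaction energy is 4.7 kcal/mol; at B3LYP-D3(BJ)/def2-TZVP it is 9.5 kcal/mol: a shift of +4.8 kcal/mol. Within the class, over 39 counted steps, the shift has its median at +3.2 kcal/mol; +2.1 kcal/mol to +4.9 kcal/mol holds eight of ten; among those counted, this step lies inside that span. As to a further step of the class, the class's rule gives its reaction energy at B3LYP-D3(BJ)/def2-TZVP as the one at B3LYP-D3(BJ)/def2-SVP plus 3.2 kcal/mol, give or take 1.7 kcal/mol, that span's farthest reach from its median; what the margin covers is the shift's spread among the counted steps, not the error of either level. This step by the rule: 4.7 kcal/mol plus 3.2 kcal/mol comes to 7.9 kcal/mol; the calculation at B3LYP-D3(BJ)/def2-TZVP has 9.5 kcal/mol, 1.6 kcal/mol away, inside the margin.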